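Exam question: when `COc1ccc(/C(C)=[S+]/[O-])cc1` meets `C#CC(F)(F)F` and a five-membered ring closes, what does each of the two orientations of the alkyne make, and how high is its barrier?

Start with the drawn structures. In `COc1ccc(/[C:2](C)=[S+:4]/[O-:1])cc1`, C2 carries a methyl group and a para-methoxyphenyl ring and is double-bonded to S4. S4 bears a formal positive charge and is joined to O1, which bears a formal negative charge and has no other substituent. C2 and O1 are the two outer atoms of this three-atom unit, with S4 in the middle. In `FC(F)(F)[C:9]#[CH:3]`, the triple bond C3-C9 has two different ends: C3 carries a hydrogen, and C9 carries the trifluoromethyl group.

The alkyne can be laid across C2 and O1 in two ways, and two bonds form on each path. On the path named substituted carbon at oxygen, C2-C3 forms and O1-C9 forms, as in `COc1ccc(/[C:2](C)=[S+:4]/[O-:1])cc1.FC(F)(F)[C:9]#[CH:3]>>COc1ccc([C@:2]2(C)[S:4][O:1][C:9](C(F)(F)F)=[CH:3]2)cc1`. The product is `COc1ccc([C@@:2]2(C)[CH:3]=[C:9](C(F)(F)F)[O:1][S:4]2)cc1`, with the trifluoromethyl group on the ring carbon bonded to O1. On the path named substituted carbon at carbon, C2-C9 forms and O1-C3 forms, as in `COc1ccc(/[C:2](C)=[S+:4]/[O-:1])cc1.FC(F)(F)[C:9]#[CH:3]>>COc1ccc([C@:2]2(C)[S:4][O:1][CH:3]=[C:9]2C(F)(F)F)cc1`. The product is `COc1ccc([C@:2]2(C)[S:4][O:1][CH:3]=[C:9]2C(F)(F)F)cc1`, with that group on the ring carbon bonded to C2. On both paths C2-S4 drops to a single bond, and each product has a double bond between C3 and C9. In each product C2 is a stereocentre with four different groups.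

The forecaster reasoned that a trifluoromethyl group on the carbon next to C2 would be badly placed beside the methyl group and the aryl ring. The forecaster thought that the unsubstituted O1 would tolerate that group easily. The forecaster reasoned, probably mistakenly, that the methoxyphenyl ring would make C2 the nucleophilic end; that end is more likely to be O1. The forecaster judged that C3 would be the electrophilic site of the alkyne, because a nucleophile adding there would put the developing negative charge next to the trifluoromethyl group. The forecaster argued that both considerations would point the same way. The forecaster expected that the substituted carbon at oxygen path would have the lower barrier, and it expected a gap in favour of that path.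

Barriers are counted from the separated molecules; unless something else is named they are given in electronic energy, in the gas phase, at ωB97M-V/def2-TZVP//B3LYP-D3(BJ)/def2-SVP. On the order of the two barriers, the blind forecast that the substituted carbon at oxygen path would have the lower barrier does not hold: the barrier in electronic energy above the separated molecules at ωB97M-V/def2-TZVP//B3LYP-D3(BJ)/def2-SVP in the gas phase on the substituted carbon at oxygen path, 18.5 kcal/mol, is higher than that on the substituted carbon at carbon path, 16.2 kcal/mol. The blind forecast of 4.0 kcal/mol for the gap by which the substituted carbon at oxygen path would lie below the other, both barriers taken in electronic energy above the separated molecules at ωB97M-V/def2-TZVP//B3LYP-D3(BJ)/def2-SVP in the gas phase, came out 6.3 kcal/mol too large.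

In the calculation, the substituted carbon at carbon path is favoured over the substituted carbon at oxygen path, of the paths computed, and the barrier in electronic energy above the separated molecules at ωB97M-V/def2-TZVP//B3LYP-D3(BJ)/def2-SVP in the gas phase of the substituted carbon at carbon path lies 2.3 kcal/mol below that of the substituted carbon at oxygen path.

What separates the two transition states? The bond orders are of Wiberg's kind, in the IAO basis and the charges are IAO charges, at B3LYP-D3(BJ)/def2-SVP. As to position along the path, the transition state is early in both paths. The two paths are about the same in the mean share of their change in bond order that the two forming bonds have made, the charge on C2 and the charge on O1, all at the transition state. For the balance between the two new bonds of a path, the synchronicity at the transition state of the substituted carbon at oxygen path, 0.97, is larger than that at the transition state of the substituted carbon at carbon path, 0.84.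

Next come the alkyne carbons. The one joining C2 is C3 in the first orientation, and the optimised structure has C3 with a charge of -0.22 e at the transition state of the substituted carbon at oxygen path, beside C9 with a charge of -0.02 e. The one joining C2 is C9 in the second orientation, and here the structure has C9 with a charge of -0.20 e at the transition state of the substituted carbon at carbon path, beside C3 with a charge of -0.06 e.

Turning from the saddle points to the products, the reaction energy in electronic energy between the separate, relaxed molecules of the two sides at ωB97M-V/def2-TZVP//B3LYP-D3(BJ)/def2-SVP in the gas phase on the substituted carbon at oxygen path, -51.5 kcal/mol, is higher than that on the substituted carbon at carbon path, -54.1 kcal/mol. For comparison, the barrier in electronic energy above the separated molecules at B3LYP-D3(BJ)/def2-SVP in the gas phase on the substituted carbon at carbon path, 5.7 kcal/mol, is lower than that on the substituted carbon at oxygen path, 9.7 kcal/mol.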